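`[Pd+:4]<-1([CH2:6][CH2:5]c2cc(CC)ccc2N(C)c2nc(C)cc(n2)C)<-[P:2](c2ccccc2)(CCC[P:1]1(c1ccccc1)c1ccccc1)c1ccccc1`

Both sides of the step keep the propane bridge between P1 and P2, the phenyl groups on both phosphorus atoms, and the aryl ring on C5. That ring carries an amino nitrogen on the carbon next to the one bonded to C5, and an ethyl group on the carbon opposite that nitrogen. The nitrogen bears a methyl group and a dimethylpyrimidinyl group. The step is drawn here: `[Pd+:4]<-1([CH2:6][CH2:5]c2cc(CC)ccc2N(C)c2nc(C)cc(n2)C)<-[P:2](c2ccccc2)(CCC[P:1]1(c1ccccc1)c1ccccc1)c1ccccc1>>[PdH+:4]<-1<-2(<-[CH2:6]=[CH:5]2c2c(N(C)c3nc(C)cc(n3)C)ccc(c2)CC)<-[P:2](CCC[P:1]1(c1ccccc1)c1ccccc1)(c1ccccc1)c1ccccc1`. The step is the loss of a beta hydrogen from a cationic palladium alkyl to the metal. In the starting complex Pd4 holds bis(diphenylphosphino)propane, and the system bears a single positive charge overall, with no counterion. Both energies and geometries were obtained with OrbMol v2, a neural network potential. At the start C6 is bonded to Pd4, and C5 carries H5, C6 and the aryl ring. In the drawing Pd4-H5 forms while C5-H5 breaks; C5 joins Pd4 as part of the bound alkene. Does Pd4 already touch H5 at the start, and which atoms lie opposite each other on the metal? The drawing leaves it out, but at the start H5 and C5 are already held by Pd4, an agostic contact. On Pd4, C6 lies opposite P2 at the start and the former H5 opposite P1 at the end; forms with the ligands rearranged were not computed. Take the moving hydrogen first. C5-H5 is 1.15 Å in the reactant form and 1.68 Å in the transition state, and Pd4-C5 is 2.40 Å in the reactant form and 2.26 Å in the transition state. At the saddle point Pd4-H5 is 1.59 Å, in the product form 1.55 Å. The carbon frame comes next. Pd4-C6 goes from 2.02 Å in the reactant form to 2.14 Å in the transition state and to 2.32 Å in the product form, and C6-C5 is 1.51 Å in the reactant form, 1.41 Å at the transition state and 1.36 Å in the product form. The phosphorus atoms finish the reading of the shape. Pd4-P1 passes from 2.24 Å in the reactant form to 2.33 Å at the saddle and to 2.40 Å in the product form, and Pd4-P2 reads 2.30 Å at the saddle point, against 2.36 Å in the reactant form and 2.26 Å in the product form. OrbMol v2 approximates ωB97M-V/def2-TZVPD, and a small network taught at this level on similar steps corrected the electronic energies. How far above the start do the saddle point and the end lie? The zero is the starting form, in gas-phase electronic energy, where nothing else is named. The step demands a climb of 7.9 kcal/mol in electronic energy to the saddle point. A single initial conformer stands behind the barrier. The step ends 3.3 kcal/mol above its start in electronic energy, and zero-point energy is left out of the electronic energies, while a hydrogen moves in this step. The same step carries a free energy barrier of 7.6 kcal/mol at 298 K and one atmosphere (low modes after Grimme), and the free energy of the step at 298 K comes to 4.1 kcal/mol. Thermal terms stem from the potential without the correction.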